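`CC(=O)[N-:6][N+:4](C)=[CH2:3].CCO[C:5]#[CH:2]`

An acetyl group sits on the negatively charged nitrogen N6 of `CC(=O)[N-:6][N+:4](C)=[CH2:3]`, and a methyl group sits on the neighbouring, positively charged nitrogen N4, which is doubly bonded to the methylene carbon C3. In `CCO[C:5]#[CH:2]`, an ethoxy group is attached through its oxygen to the alkyne carbon C5, and the other alkyne carbon, C2, carries one hydrogen. The reaction as drawn is `CC(=O)[N-:6][N+:4](C)=[CH2:3].CCO[C:5]#[CH:2]>>CCO[C:5]1=[CH:2][N:6](C(C)=O)[N:4](C)[CH2:3]1`. As drawn, from left to right, this step is a 1,3-dipolar cycloaddition of an azomethine imine to an alkyne. The azomethine imine supplies a chain of three atoms, C3, N4 and N6, with the formal positive charge on the middle atom and the formal negative charge on the nitrogen end. The two ends of this chain differ: C3 carries two hydrogens, and N6 carries the acetyl group. The two ends of the alkyne differ as well, with the ethoxy group on C5 and hydrogen on C2. As drawn, the carbon end of the chain meets the ethoxy-bearing carbon, and the nitrogen end meets the hydrogen-bearing carbon. Two bonds form: C3-C5 and N6-C2. In the same step, C3-N4 drops to a single bond, and the triple bond C5-C2 drops to a double bond. The product, `CCO[C:5]1=[CH:2][N:6](C(C)=O)[N:4](C)[CH2:3]1`, is a neutral five-membered ring with two adjacent nitrogens and no formal charges. Its new bonds give C5 a link to the methylene carbon and give N6 a link to the former alkyne terminus, and its one ring double bond joins the carbons that bear the ethoxy group and the hydrogen. Barriers from the separated molecules, in electronic energy, in the gas phase, on geometries optimised at B3LYP-D3(BJ)/def2-SVP. The barrier of this step: 8.4 kcal/mol at B3LYP-D3(BJ)/def2-SVP; 13.3 kcal/mol at ωB97M-V/def2-TZVP; the move, +4.9 kcal/mol. The class's own record, 53 steps computed alike: a median move of +4.9 kcal/mol, eight of ten from +4.2 kcal/mol to +6.0 kcal/mol: this step lies inside that span. Add the class's median to a barrier at B3LYP-D3(BJ)/def2-SVP: in eight of ten or more of these steps the sum lay within 1.1 kcal/mol of the barrier at ωB97M-V/def2-TZVP; on a next step of the class allow for as much. On this step itself 8.4 kcal/mol with the median added gives 13.3 kcal/mol, 0.0 kcal/mol from the 13.3 kcal/mol at ωB97M-V/def2-TZVP: within that allowance; with nothing added the two barriers lie 4.9 kcal/mol apart; this step is itself among the 53 steps counted.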